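Start with me at the reactant end of the path, before any bond has started to change, and read the step as drawn: `CCC(=O)[C:9]1=[CH:2][CH2:1][C:5](=O)[O:4][C@@H:6]1C>>CCC(=O)/[C:9]([CH:2]=[CH2:1])=[CH:6]\C.O=[C:5]=[O:4]`. The step drawn here, read from left to right, is a retro-hetero-Diels-Alder loss of carbon dioxide from a 3,6-dihydro-2-pyranone to a diene.

What do you have in front of you? The reactant `CCC(=O)[C:9]1=[CH:2][CH2:1][C:5](=O)[O:4][C@@H:6]1C` is a lactone, a six-membered ring of five carbons and one oxygen. Walk round it with me. C9 carries a double bond to C2, C2 is joined to the methylene carbon C1, C1 to the carbonyl carbon C5, C5 to the ring oxygen O4, O4 to C6, and C6 back to C9.

Which groups sit on these atoms? C9 bears a propanoyl group, an ethyl ketone attached through its carbonyl carbon. C2 has one hydrogen and C1 has two. C6 bears a methyl group and one hydrogen, and it is a stereocentre. C5 bears its carbonyl oxygen, outside the ring. O4 bears nothing beyond its two ring neighbours.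

Now, which bonds must go? Look at the right-hand side. Carbon dioxide, `O=[C:5]=[O:4]`, is made of C5, O4 and that carbonyl oxygen. To set it free, C1-C5 breaks and C6-O4 breaks. Those are the two bonds that break, and no pair of atoms that stands apart in the reactant is joined in the products.

And what becomes of the remaining atoms? C1-C2 rises to a double bond. C9-C6 rises to a double bond. C2-C9 drops to a single bond. On the other fragment, O4-C5 rises to a double bond, which gives C5 two double bonds to oxygen.

What remains is the diene `[CH2:1]=[CH:2]/[C:9](=[CH:6]/C)C(=O)CC`, its four-carbon chain running C1, C2, C9, C6. C1 is an unsubstituted methylene end, and C2 carries one hydrogen. C9, an inner carbon of the chain, still bears the propanoyl group. C6, the other end, still bears its methyl group and its hydrogen, and the double bond between C9 and C6 is drawn with a defined geometry. The one ring of the reactant is gone: neither product contains a ring.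

How far a bond has come means the share that it has made of its change in Wiberg bond order between the path's two ends; energies are electronic, at B3LYP-D3(BJ)/def2-SVP, in the gas phase, counted from the minimum at the reactant end of the path. 38.5 kcal/mol up to the saddle point, +3.3 kcal/mol from end to end of the path. The saddle point in numbers: C1-C5 1.83 Å (bond order 0.54) and C6-O4 2.18 Å (bond order 0.26). On the mean the two breaking bonds have come 57% of their way at the saddle point; the 409 steps of its class computed alike show a median of 53%, eight of ten between 50% and 56%: this step lies at the upper edge of that span, within a point of its end. Cut in two at their median reaction energy, -0.4 kcal/mol, these steps stand so: the half with the lower reaction energies has its saddle points at a median of 53%, the other half at 54%: within a point of each other: in this class the two halves do not part; this step is of the half with the higher reaction energies. Three classes, computed alike and ordered by their median reaction energies, each with that median and, behind it, the median of how far the bonds have come at its saddle points: 118 steps of the kind a 1,3-dipolar cycloaddition of a nitrile oxide to an alkyne: -76.2 kcal/mol, 18%; 434 steps of the kind a 1,3-dipolar cycloaddition of an azide to an alkene: -21.0 kcal/mol, 35%; this step's own class, 409 steps: -0.4 kcal/mol, 53%. Over the steps of this step's class the bond in C1-C5's place is the further along at the saddle point in 0 of every 100, the one in C6-O4's place in 100; in 0 the two are level or no call can be made; in this step C6-O4 is the further along. Eight of ten or more of the steps of this step's class keep within 3 points of its median; allow for as much on a next step of the class.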